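`C=C/[CH:4]=[N+:9](/C)[O-:3].C[CH:6]=[S:1]`

The ring where the bonds change is made up of the five reacting atoms at the saddle point, C4, N9, O3, C6 and S1, and the shape there is endo; the reaction that brings them into one molecule is `C=C/[CH:4]=[N+:9](/C)[O-:3].C[CH:6]=[S:1]>>C=C[C@H:4]1[N:9](C)[O:3][C@H:6](C)[S:1]1`.

The step drawn here, read from left to right, is a 1,3-dipolar cycloaddition of a nitrone to a thiocarbonyl group.

Start with the nitrone. C4 is doubly bonded to N9. N9 carries the formal positive charge, a methyl group and O3, and O3 carries the formal negative charge. C4 has one hydrogen and a vinyl group, so the carbon end of the nitrone is attached directly to a carbon-carbon double bond. That vinyl group takes no part in the bond changes as drawn and comes through to the product intact.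

The thiocarbonyl partner is a two-carbon chain. C6 is doubly bonded to S1 and carries one hydrogen and a methyl group. S1 has no other substituent.

Now read the two sides against each other. Two bonds form. C4-S1 is a new bond from the carbon end of the nitrone to the sulfur of the partner. O3-C6 is a new bond from the nitrone oxygen to the thiocarbonyl carbon. C4-N9 drops to a single bond, and S1-C6 drops to a single bond. N9-O3 is drawn as a single bond on both sides.

In the product, C4 carries S1, N9, the vinyl group and its hydrogen. C6 carries S1, O3, the methyl group and its hydrogen. N9 keeps its methyl group and is now neutral, as is O3, and the drawn product has no formal charges. C4 and C6 are both drawn as stereocentres. Every atom of the two partners ends up in this one product, and nothing is lost.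

A path followed from the saddle point down to both ends takes in all of these changes.

How far a bond has come means the share that it has made of its change in Wiberg bond order between the path's two ends; energies are electronic, at B3LYP-D3(BJ)/def2-SVP, in the gas phase, counted from the complex of the two partners.

The barrier comes to 4.5 kcal/mol, the reaction energy to -11.6 kcal/mol.

The saddle point has C4-S1 at 2.60 Å (bond order 0.27) and O3-C6 at 1.90 Å (bond order 0.47).

At the saddle point the two forming bonds have come 38% of their way on the mean; its class, 32 steps computed alike, has a median of 34%, with eight of ten from 28% to 39%: this step lies at the upper edge of that span, within a point of its end.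

Of these steps the half with a reaction energy of -15.2 kcal/mol or under has its saddle points at a median of 32%, the other half at 37%: in this class the bonds have come less far at the saddle points of the more downhill steps; this step is of the less downhill half.

Its class beside two others computed alike, in the order of their median reaction energies; each gives that median and the median of how far the bonds have come at the saddle points: a 1,3-dipolar cycloaddition of an azomethine imine to an alkyne, 58 steps: -58.4 kcal/mol, 24%; this step's class, 32 steps: -15.2 kcal/mol, 34%; a 1,3-dipolar cycloaddition of nitrous oxide to an alkene, 76 steps: +0.9 kcal/mol, 42%.

A next step of this step's class has 6 points to allow for around the class's median: eight of ten or more of its steps keep within that; less far the more downhill that next step is. At the more reliable ωB97M-V/def2-TZVP the median reaction energy for the 1,3-dipolar cycloaddition of nitrous oxide to an alkene would be about -5 kcal/mol in place of +0.9 kcal/mol, so over half of the steps counted for it are downhill, not uphill.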